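On the left of `CC(C)[S@@:8]([CH2:4][CH:3]=[CH2:1])=[N:6]C(=O)CC#N>>CC(C)[S:8][N:6](C(=O)CC#N)[CH2:1][CH:3]=[CH2:4]`, S8 carries an isopropyl group and the allyl chain, bound through C4, and it is doubly bonded to N6. N6 bears an acyl group that ends in a cyano group. The chain runs from C4 over C3 to the terminal methylene C1, with a double bond between C3 and C1.

What has to change to reach the right-hand side? C1-N6 forms, and C4-S8 breaks. C1-C3 and N6-S8 drop to single bonds, and C3-C4 rises to a double bond. The chain thus ends up on N6 through C1, while the isopropyl group stays on S8.

The step drawn here, read from left to right, is a [2,3] rearrangement of an allyl sulfilimine to an N-allyl sulfenamide.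

Where do the energies of this step come from? The saddle point and the minima on both sides were optimised at B3LYP-D3(BJ)/def2-SVP in gas phase, and every other level is a single point on those geometries. Three questions stand open: how high is the barrier at each level, what is the reaction energy at each, and how far does each barrier lie from the one at the geometry's own level?

Energies are given in electronic energy at B3LYP-D3(BJ)/def2-SVP in the gas phase and a barrier is counted from the reactant at its lowest located minimum, unless something else is named. On the optimised structures, the step has a barrier that comes to 15.0 kcal/mol above the reactant at its lowest located minimum, in electronic energy at B3LYP-D3(BJ)/def2-SVP in the gas phase.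

What do the single points give for this saddle point? The series opens with a barrier that comes to 24.5 kcal/mol above the reactant at its lowest located minimum, in electronic energy at M06-2X/def2-TZVP//B3LYP-D3(BJ)/def2-SVP in the gas phase. Beside it stands a barrier that comes to 26.3 kcal/mol above the reactant at its lowest located minimum, in electronic energy at ωB97M-V/def2-TZVP//B3LYP-D3(BJ)/def2-SVP in the gas phase. Two single points remain, which share a functional and differ in basis set. One of them brings a barrier that comes to 22.6 kcal/mol above the reactant at its lowest located minimum, in electronic energy at ωB97X-D/6-311+G(d,p)//B3LYP-D3(BJ)/def2-SVP in the gas phase. The other brings a barrier that comes to 25.5 kcal/mol above the reactant at its lowest located minimum, in electronic energy at ωB97X-D/def2-TZVP//B3LYP-D3(BJ)/def2-SVP in the gas phase.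

And the whole step, from the allyl sulfilimine to the N-allyl sulfenamide? The optimised minima give a reaction energy of -24.2 kcal/mol between the reactant and the product, each at its lowest located minimum, in electronic energy at B3LYP-D3(BJ)/def2-SVP in the gas phase. The single points, in the same sequence, open with a reaction energy of -18.5 kcal/mol between the reactant and the product, each at its lowest located minimum, in electronic energy at M06-2X/def2-TZVP//B3LYP-D3(BJ)/def2-SVP in the gas phase. Next stands a reaction energy of -17.4 kcal/mol between the reactant and the product, each at its lowest located minimum, in electronic energy at ωB97M-V/def2-TZVP//B3LYP-D3(BJ)/def2-SVP in the gas phase. The pair sharing a functional has a reaction energy of -21.7 kcal/mol between the reactant and the product, each at its lowest located minimum, in electronic energy at ωB97X-D/6-311+G(d,p)//B3LYP-D3(BJ)/def2-SVP in the gas phase. Its second member has a reaction energy of -17.4 kcal/mol between the reactant and the product, each at its lowest located minimum, in electronic energy at ωB97X-D/def2-TZVP//B3LYP-D3(BJ)/def2-SVP in the gas phase.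

That leaves the distance of each barrier from the one at the geometry's own level. Taking the levels in the same sequence, set against B3LYP-D3(BJ)/def2-SVP, M06-2X/def2-TZVP//B3LYP-D3(BJ)/def2-SVP raises the barrier, counted from the reactant at its lowest located minimum, by 9.5 kcal/mol; both barriers are in electronic energy in the gas phase. Next, set against B3LYP-D3(BJ)/def2-SVP, ωB97M-V/def2-TZVP//B3LYP-D3(BJ)/def2-SVP raises the barrier, counted from the reactant at its lowest located minimum, by 11.3 kcal/mol; both barriers are in electronic energy in the gas phase. For the pair sharing a functional, set against B3LYP-D3(BJ)/def2-SVP, ωB97X-D/6-311+G(d,p)//B3LYP-D3(BJ)/def2-SVP raises the barrier, counted from the reactant at its lowest located minimum, by 7.6 kcal/mol; both barriers are in electronic energy in the gas phase. Finally, set against B3LYP-D3(BJ)/def2-SVP, ωB97X-D/def2-TZVP//B3LYP-D3(BJ)/def2-SVP raises the barrier, counted from the reactant at its lowest located minimum, by 10.5 kcal/mol; both barriers are in electronic energy in the gas phase.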